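`C1COC([S@:4]([S:2][CH3:8])=[O:7])O1>>[CH2:8]=[S:2].C1COC([S:4][OH:7])O1`

`Brc1ccc([S@:4]([S:2][CH3:8])=[O:7])cc1>>[CH2:8]=[S:2].Brc1ccc([S:4][OH:7])cc1`

Taken from left to right as drawn, the one reaction is a syn elimination of a thiosulfinate over five centres, giving a thiocarbonyl compound and a sulfenic acid and so is the other.

The single change between the two structures is the group on S4, which gives each member its name. In the 1,3-dioxolan-2-yl member that group is a saturated ring of five atoms, two oxygens and three carbons, attached through the carbon between the two oxygens. In the 4-bromophenyl member it is a benzene ring of six carbons, attached through the carbon para to the bromine. On the left-hand side of each reaction stands one molecule: S4 carries the group, O7 and S2, and S2 carries the methyl carbon C8, with H8 among its hydrogens. On the right-hand side stand two molecules. One is the thiocarbonyl compound of C8 and S2, the same in both members. The other is the sulfenic acid, in which S4 carries the group and O7, and O7 carries the former H8. In both reactions H8-O7 forms, C8-S2 rises to a double bond, S4-O7 drops to a single bond, and H8-C8 and S2-S4 break. On each side the changed group is bonded directly to S4, an atom of the bond S2-S4. On the right-hand side it stands in the sulfenic acid, and the thiocarbonyl compound holds no part of it.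

Structures are not part of the comparison: reactants and products are those of B3LYP-D3(BJ)/def2-SVP, and so are the harmonic frequencies; both reaction energies are defined alike: the difference between the separate, relaxed molecules of the two sides, with the left-hand side subtracted; lower means further towards the negative; at 1.0 kcal/mol or less apart, two reaction energies are too close to call; the level B3LYP-D3(BJ)/def2-SVP and the gas phase are common to the four reaction energies; in the free energies the temperature is 298.15 K and each molecule is an ideal gas at 1 atm; both reactions split one molecule into two; the entropy gained with the new free motion enters only the free energy, with a minus sign.

The 1,3-dioxolan-2-yl member's reaction energy in electronic energy amounts to 23.0 kcal/mol, the 4-bromophenyl member's to 20.7 kcal/mol; the two differ by 2.3 kcal/mol, with the 4-bromophenyl member the lower.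

For the reaction energy in free energy the calculation returns 8.9 kcal/mol for the 1,3-dioxolan-2-yl member and 7.0 kcal/mol for the 4-bromophenyl member; the difference comes to 1.9 kcal/mol, and the lower value belongs to the 4-bromophenyl member.

Run the 4-bromophenyl member's reaction forwards and the 1,3-dioxolan-2-yl member's backwards, on paper: the energy of that exchange is the 4-bromophenyl member's reaction energy less the 1,3-dioxolan-2-yl member's.

The step from electronic energy to free energy changes the reaction energy of the 1,3-dioxolan-2-yl member by -14.1 kcal/mol and that of the 4-bromophenyl member by -13.7 kcal/mol; with its sign, the difference is -2.3 kcal/mol before and -1.9 kcal/mol after the change, 0.4 kcal/mol apart.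

In this class, where 64 pairs of 51 reactions are counted, 0.3 kcal/mol is the median size of a difference's change, 13.8 kcal/mol that of a reaction energy's shift; in eight pairs out of ten the change is 0.7 kcal/mol or less; a lower member is named in electronic energy in 52 pairs; in free energy that member stays lower in 50, gives way in none, and the call is too close in 2; this pair is part of that count.

Given a further pair from this class, the difference in electronic energy serves as the estimate in free energy, to within 0.7 kcal/mol eight times out of ten; the ranking is kept in 50 of 52 ranked pairs; single reaction energies are shifted at least twice as much, 13.8 kcal/mol against 0.3 kcal/mol in the median; agreement between the two settings is counted; the accuracy of the harmonic treatment is a separate matter.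

Carried over unchanged, this pair's difference would be off by 0.4 kcal/mol, within the 0.7 kcal/mol allowed; and the 4-bromophenyl member keeps the lower reaction energy from electronic energy to free energy.

How often such an estimate holds was counted on some computed cases of the class; for further cases it may hold less often.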